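Notes to self, one change on an aldehyde. Start with the drawing: `C1C[C:1](=[CH2:2])[C:9]1=[CH2:7].FC(F)C[CH:4]=[O:6]>>FC(F)C[C@H:4]1[CH2:7][C:9]2=[C:1](CC2)[CH2:2][O:6]1`. The diene `[CH2:7]=[C:9]1CC[C:1]1=[CH2:2]` has two methylene ends, C2 on C1 and C7 on C9, and C1 and C9 are neighbours in a four-membered ring. The aldehyde `[O:6]=[CH:4]CC(F)F` offers its carbonyl, C4 and O6. Two bonds form, C7-C4 and C2-O6. The product `FC(F)C[C@H:4]1[CH2:7][C:9]2=[C:1](CC2)[CH2:2][O:6]1` has a new six-membered ring with one oxygen in it, fused to the four-membered ring. Along the way C9-C1 rises to a double bond, while C4-O6, C7-C9 and C1-C2 each drop to a single bond.

The diene is the same in both members; the aldehyde changes. The fluoro member uses `[O:6]=[CH:4]CF` and ends at `FC[C@H:4]1[CH2:7][C:9]2=[C:1](CC2)[CH2:2][O:6]1`. There C4 carries a carbon with one fluorine on it. In the difluoromethyl member C4 carries a methylene, and that methylene carries the difluoromethyl group. Both groups stand off the reacting atoms, on the side of C4.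

The forecaster reasoned that withdrawing groups near the carbonyl would make it a better partner for the diene. It reasoned that two fluorines would pull harder than one, and, mistakenly, that the difluoromethyl aldehyde should be the more activated at C4; in fact the fluoro aldehyde's single fluorine, being nearer, pulls harder on the carbonyl. The forecaster thought the intervening methylene would weaken the effect of the two fluorines. The forecaster expected the difluoromethyl member to have the lower barrier, and it guessed a size for the gap.

Energies are given in electronic energy at ωB97M-V/def2-TZVP//B3LYP-D3(BJ)/def2-SVP in the gas phase and a barrier is counted from the separated molecules, unless something else is named. The blind forecast that the difluoromethyl member would have the lower barrier does not hold: the barrier in electronic energy above the separated molecules at ωB97M-V/def2-TZVP//B3LYP-D3(BJ)/def2-SVP in the gas phase for the fluoro member, 21.5 kcal/mol, is lower than that for the difluoromethyl member, 23.2 kcal/mol. On the size of the gap, the blind forecast of 1.5 kcal/mol for the gap by which the difluoromethyl member would lie below the other, both barriers taken in electronic energy above the separated molecules at ωB97M-V/def2-TZVP//B3LYP-D3(BJ)/def2-SVP in the gas phase, came out 3.2 kcal/mol too large. Side by side, the barrier in electronic energy above the separated molecules at ωB97M-V/def2-TZVP//B3LYP-D3(BJ)/def2-SVP in the gas phase of the fluoro member lies 1.7 kcal/mol below that of the difluoromethyl member.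

Now the transition states, both endo, where the reacting atoms C1, C2, C9, C7, C4 and O6 form a ring of six atoms. Charges are IAO charges and bond orders are Wiberg bond orders in the IAO basis, at B3LYP-D3(BJ)/def2-SVP. The group that was changed hangs off C4. The bond to ask about next is C7-C4, the new bond at that carbon, and then C2-O6 at the oxygen. The two members are about the same in the C7-C4 distance, the C2-O6 distance, the charge on C7, the charge on C2, the charge on C4 and the charge on O6, all at the transition state.

How do the two new bonds stand against each other within one member? For the aldehyde with the two fluorines, at the transition state of the difluoromethyl member, C7-C4 is further along than C2-O6. Turning to the other aldehyde, at the transition state of the fluoro member, C2-O6 is less advanced than C7-C4. And the place of the saddle point along the path? The transition state is central in both members.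

Where the step ends, the reaction energy in electronic energy between the separate, relaxed molecules of the two sides at ωB97M-V/def2-TZVP//B3LYP-D3(BJ)/def2-SVP in the gas phase for the difluoromethyl member, -25.2 kcal/mol, and that for the fluoro member, -26.2 kcal/mol, are about the same. Also worth keeping for later: the barrier in electronic energy above the separated molecules at B3LYP-D3(BJ)/def2-SVP in the gas phase for the difluoromethyl member, 18.1 kcal/mol, is higher than that for the fluoro member, 15.0 kcal/mol.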